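Start with what is drawn. The reactant `Cn1[n:4][cH:8][cH:3][n:5]1` is a five-membered ring of three nitrogens and two carbons. The middle nitrogen carries a methyl group and sits between N4 and N5. N4 is bonded to C8, N5 is bonded to C3, and C8 and C3 are bonded to each other; each of these carbons bears one hydrogen, and the one on C8 is H8. The product `[C-]#[N+]N(C)N=C` is an open chain. With labels the step is `Cn1[n:4][cH:8][cH:3][n:5]1>>CN([N+:4]#[C-:8])[N:5]=[CH2:3]`.

Three bonds must change as drawn. C8-C3 breaks, which opens the ring. C8-H8 breaks and C3-H8 forms, so H8 moves from one carbon to its neighbour. C8 is left with N4 alone as the end of an isocyano group, and C3 becomes a methylene carbon double bonded to N5. The methyl-bearing nitrogen holds both ends, so the molecule stays in one piece. The three reacting atoms C8, C3 and H8 make up a three-membered ring at the transition state.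

What would one expect from the structures alone? The forecaster reasoned that the cost would come from giving up a stabilised ring and from cleaving a ring carbon-carbon bond. It reasoned that the new multiple bonds would repay this only in part. The forecaster thought that the isocyano product should lie above the reactant, so that the transition state would be late. It expected the carbon-carbon bond to stretch through a long opening portion, and it expected the hydrogen to move only afterwards, which would give two stages through a single transition state. Within the hydrogen transfer, the forecaster expected C8-H8 to weaken before C3-H8 gained strength. The forecaster also committed itself to a value for the barrier.

Now along the path, from the ring to the chain. Two conventions are needed: what follows is electronic energy at B3LYP-D3(BJ)/def2-SVP in the gas phase wherever nothing else is named, with each barrier counted from the minimum at the reactant end of the path, and the bond orders are of Wiberg's kind, in the IAO basis.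

Near the reactant end the things to look at are the ring carbon-carbon bond and the place of H8: at 4% of the stretch of the path in which the bonds change the electronic energy at B3LYP-D3(BJ)/def2-SVP in the gas phase is 26.5 kcal/mol above the minimum at the reactant end of the path, with C3-H8 at 2.42 Å (bond order 0.00), C8-H8 at 1.09 Å (0.95), C8-C3 at 1.70 Å (1.12).

Where does the top of the path lie? The calculation says that the transition state comes at 43% of the stretch of the path in which the bonds change. On its position: the blind forecast that the transition state would be late does not hold: judged by how far the bond changes have come, the transition state is early.

How do the three bonds stand against each other at that top? In the calculation C8-C3 is further along than C3-H8 at the transition state, and at the transition state, C8-H8 and C3-H8 are about equally far along. Each bond also has a midpoint of its own. For the ring bond, C8-C3 is half changed at 43% of the stretch of the path in which the bonds change. For the two bonds to hydrogen, C8-H8 is half changed at 53% of that stretch, and C3-H8 is half changed at 54% of that stretch. On the sequence of the hydrogen transfer: the blind forecast that C8-H8 would change before C3-H8 along the path stays open: the calculation does not settle it. On the course of the path as a whole: the forecast that the path would run in two stages does not hold: along the path the bonds change in one stage.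

Near the product end the question is where H8 now sits and what remains between the two carbons: at 98% of the stretch of the path in which the bonds change the electronic energy at B3LYP-D3(BJ)/def2-SVP in the gas phase is 70.7 kcal/mol above the minimum at the reactant end of the path, with C3-H8 at 1.11 Å (bond order 0.88), C8-H8 at 1.96 Å (0.07), C8-C3 at 2.73 Å (0.10).

That leaves the height of the climb. For the path's own top the calculation gives a 101.9 kcal/mol barrier in electronic energy above the minimum at the reactant end of the path at B3LYP-D3(BJ)/def2-SVP in the gas phase. A second energy on the same geometries gives a 107.3 kcal/mol barrier in electronic energy above the minimum at the reactant end of the path at ωB97M-V/def2-TZVP//B3LYP-D3(BJ)/def2-SVP in the gas phase. On the height: the blind forecast of 55.0 kcal/mol for the barrier in electronic energy above the minimum at the reactant end of the path at B3LYP-D3(BJ)/def2-SVP in the gas phase came out 46.9 kcal/mol too low.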